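The 3-furyl member is drawn as `C[CH2:6][OH:1].C[C@@H](c1ccoc1)[CH:4]=[O:7]>>C[CH:6]=[O:1].C[C@@H](c1ccoc1)[CH2:4][OH:7]`, and the (methoxycarbonyl)methyl member as `C[CH2:6][OH:1].COC(=O)C[C@H](C)[CH:4]=[O:7]>>C[CH:6]=[O:1].COC(=O)C[C@H](C)[CH2:4][OH:7]`. Taken from left to right as drawn, the one reaction is an uncatalysed transfer of two hydrogens from an alcohol to a carbonyl group and so is the other. The single change between the two structures is one group: the 3-furyl member carries a 3-furyl ring where the (methoxycarbonyl)methyl member carries a methylene carbon bound to a methyl ester. The left-hand side of each reaction holds ethanol, in which C6 bears H6 and O1 bears H1, and an aldehyde, whose carbonyl group joins C4 and O7. The right-hand side holds acetaldehyde, whose carbonyl group joins C6 and O1, and a primary alcohol, in which C4 bears the former H6 and O7 bears the former H1. In both reactions the right-hand side has the new bonds H6-C4 and H1-O7, while H6-C6 and O1-H1 are gone. C6-O1 rises to a double bond, and C4-O7 drops to a single bond. The changed group belongs to the molecule that holds C4 and O7, on both sides of the reaction. It is attached to the unlabelled carbon bonded to C4, so one carbon separates the group from C4. Only the medium changes; the reaction energies stay electronic and at B3LYP-D3(BJ)/def2-SVP; the structures of reactants and products were optimised once, in the gas phase, and both media use them; two reaction energies within 1.0 kcal/mol of each other are too close to call; otherwise the more negative one is named as the lower; a reaction energy is, for both members, the difference between the separate, relaxed molecules of the two sides, left-hand side subtracted from right-hand side. In the gas phase the 3-furyl member shows a reaction energy of -1.8 kcal/mol, the (methoxycarbonyl)methyl member one of -3.4 kcal/mol; the difference comes to 1.6 kcal/mol, and the lower value belongs to the (methoxycarbonyl)methyl member. Taken in a conductor-like polarizable continuum model of acetonitrile, the reaction energy is -1.4 kcal/mol in the 3-furyl member's case and -2.0 kcal/mol in the (methoxycarbonyl)methyl member's: too close to call, the difference being 0.6 kcal/mol. On paper, the (methoxycarbonyl)methyl member's reaction forwards and the 3-furyl member's backwards add up to an exchange, whose energy is the (methoxycarbonyl)methyl member's reaction energy less the 3-furyl member's. The step from the gas phase to the conductor-like model of acetonitrile changes the reaction energy of the 3-furyl member by +0.4 kcal/mol and that of the (methoxycarbonyl)methyl member by +1.4 kcal/mol; the difference was -1.6 kcal/mol and becomes -0.6 kcal/mol: a change of 1.0 kcal/mol. For this class the count runs over 242 pairs, which draw on 215 reactions: the median sizes are 0.8 kcal/mol for the shift of a reaction energy and 0.5 kcal/mol for the change of a difference; in eight pairs out of ten the change stays at 1.1 kcal/mol or less; of 153 pairs with a lower member in the gas phase, that member is still the lower in the conductor-like model of acetonitrile in 143, the other one in none, and the call is too close in 10; that count includes this pair. Looking ahead to the next pair of this class, the difference in the gas phase serves as the estimate in the conductor-like model of acetonitrile, to within 1.1 kcal/mol eight times out of ten; the lower member stays the lower in 143 of 153 pairs that can be ranked; the 0.5 kcal/mol of a difference compares with 0.8 kcal/mol for a reaction energy on its own: larger, though not double; the accuracy of the continuum model is not what these counts test. In this pair the difference changes by 1.0 kcal/mol, within the rule's 1.1 kcal/mol; in the gas phase the lower reaction energy belongs to the (methoxycarbonyl)methyl member; in the conductor-like model of acetonitrile the call is too close.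

How often such an estimate holds was counted on some computed cases of the class; for further cases it may hold less often.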